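Which groups sit on the reacting atoms in `O=[C:4]1[CH2:6]/[C:2](=C/OC(F)(F)F)[O:3]1>>O=[C:4]=[CH2:6].FC(F)(F)OC=[C:2]=[O:3]`? The reactant, `O=[C:4]1[CH2:6]/[C:2](=C/OC(F)(F)F)[O:3]1`, is a neutral four-membered ring of C4, C6, C2 and O3, in that order around the ring. C4 carries the carbonyl oxygen outside the ring, and its ring neighbours are C6 and O3. C6 is a methylene carbon with two hydrogens, set between C4 and C2. C2 carries an exocyclic carbon-carbon double bond, and the other carbon of that bond bears one hydrogen and a trifluoromethoxy group, whose oxygen links it to a carbon with three fluorines. O3 is the ring oxygen, bonded to C2 and C4, and bears nothing further.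

The step drawn here, read from left to right, is a [2+2] cycloreversion of a 4-alkylidene beta-lactone to two ketenes.

Which bonds of the ring break? Two do, and they lie opposite each other: C6-C2, between the methylene carbon and the carbon with the exocyclic double bond, and C4-O3, between the carbonyl carbon and the ring oxygen. Each of the four ring atoms loses one ring neighbour and keeps the other. Cutting these two bonds leaves C6 joined to C4 and O3 joined to C2.

What is new in the products? The ring is gone, and two open molecules stand in its place. In `[CH2:6]=[C:4]=O`, C6-C4 rises to a double bond, so C4 now bears two double bonds, one to C6 and one to its carbonyl oxygen, while C6 keeps its two hydrogens. In `[O:3]=[C:2]=COC(F)(F)F`, O3-C2 rises to a double bond, so C2 bears two double bonds, one to O3 and one to the carbon with the hydrogen and the trifluoromethoxy group.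

Gas phase, electronic energies, barriers from the reactant at its lowest located minimum; the geometries come from B3LYP-D3(BJ)/def2-SVP.

The barrier of this step: 47.6 kcal/mol at B3LYP/def2-SVP; 46.5 kcal/mol at B3LYP-D3(BJ)/def2-SVP; the move, -1.1 kcal/mol.

The class's own record, 42 steps computed alike: a median move of -1.3 kcal/mol, eight of ten from -1.9 kcal/mol to -1.0 kcal/mol: this step lies inside that span.

In eight of ten or more of these steps the class's median, added to the barrier at B3LYP/def2-SVP, gave the barrier at B3LYP-D3(BJ)/def2-SVP to within 0.6 kcal/mol: on a next step of the class computed alike allow for that much.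

This step's own sum, 46.3 kcal/mol, misses its barrier at B3LYP-D3(BJ)/def2-SVP by 0.2 kcal/mol: within the allowance; without the median added the miss is 1.1 kcal/mol; this step is one of the 42 steps counted.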